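In `[H]/[O+:5]=[C-:9]/[C:8](=C)/[C:1](C)=N/C` the carbon C9 carries a formal negative charge and is doubly bonded, as drawn, to the protonated oxygen O5, which carries the formal positive charge. C9 is joined to C8. C8 bears a terminal methylene group through a double bond and is also joined to C1, the carbon of the imine, which holds a methyl group and a nitrogen with its own methyl group.

What has to change to reach `C=[C:8]=[C:9]([OH:5])/[C:1](C)=N/C`? In the product C1 is attached to C9. The bond C9-C1 forms and the bond C1-C8 breaks, so the whole imine unit moves from one carbon to its neighbour. The bond C9-O5 drops to a single bond, leaving a hydroxyl group on C9, and C9-C8 rises to a double bond. C8 then stands in the middle of two cumulated double bonds, and both formal charges are gone.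

What does the saddle point look like? The migrating carbon has to be in touch with both its old and its new partner, and C1, C8 and C9 form a three-membered ring there, with C9-O5 outside it.

How high is this saddle point, and how far does the answer depend on the level chosen? The saddle point and the minima on both sides of it were optimised at B3LYP-D3(BJ)/def2-SVP, and every other level is a single point on those structures. A convention comes before any energy: unless something else is named, an energy here is an electronic energy at B3LYP-D3(BJ)/def2-SVP in the gas phase, and a barrier is counted from the minimum at the reactant end of the path.

What does the dispersion term do? In the calculation, at B3LYP-D3(BJ)/def2-SVP, in electronic energy, the D3(BJ) dispersion term moves the barrier, counted from the minimum at the reactant end of the path, by 0.2 kcal/mol, which counts as about the same.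

What happens on leaving this level for the two with the triple-zeta basis set? For the one, going from B3LYP-D3(BJ)/def2-SVP to M06-2X/def2-TZVP//B3LYP-D3(BJ)/def2-SVP, in electronic energy in the gas phase, moves the barrier, counted from the minimum at the reactant end of the path, by 0.1 kcal/mol, which counts as about the same. For the other, going from B3LYP-D3(BJ)/def2-SVP to ωB97M-V/def2-TZVP//B3LYP-D3(BJ)/def2-SVP, in electronic energy in the gas phase, raises the barrier, counted from the minimum at the reactant end of the path, by 2.7 kcal/mol.

Which barriers stand behind these shifts? Computed throughout, keeping the structures of the saddle point and of the minima on both sides as B3LYP-D3(BJ)/def2-SVP gave them, the barrier in electronic energy above the minimum at the reactant end of the path in the gas phase is 23.5 kcal/mol at B3LYP-D3(BJ)/def2-SVP, 23.4 kcal/mol at B3LYP/def2-SVP, 23.6 kcal/mol at M06-2X/def2-TZVP and 26.2 kcal/mol at ωB97M-V/def2-TZVP.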